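Student: How high is the barrier when `[H]/N=C(C=O)\C(C)=C/O` closes to `[H]/N=C1/C(O)C1(C)C=O`, and what does the transition state look like?

Let us begin with what a forecaster could see before any calculation, and what was hidden. It had the two drawn structures, the list of bonds that change, and the method that was going to be used. It had no energy, no distance and no bond order.

Here is the labelled reaction: `[H]/N=C([CH:1]=[O:7])\[C:3](C)=[CH:4]/[OH:8]>>[H]/N=C1/[CH:1]([OH:7])[C:3]1(C)[CH:4]=[O:8]`. Reading it off the drawing, C3-C1 forms, O7-H8 forms and O8-H8 breaks. The atoms O8, C4, C3, C1, O7 and H8 make up a ring of six atoms, and H8 travels across it from one oxygen to the other. C3 and C1 are both already joined to the carbon that bears the imine group, so the new carbon-carbon bond closes a ring of three atoms. That small ring carries the imine double bond outside it, a hydroxyl group on C1, and a methyl group and an aldehyde group on C3.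

The forecaster reasoned that the proton shift across six atoms would be geometrically comfortable. It thought that the cost would lie in the product, a three-membered ring that it expected to sit well above the open reactant in energy. The forecaster concluded that so costly a product should give a late transition state. It expected the new carbon-carbon bond to be already fairly short there, and it expected the proton to have largely left O8. The forecaster judged that the O7-H8 contact would still be somewhat stretched compared with a finished hydroxyl group. The forecaster argued that the barrier should lie above that of an ordinary closure of this kind.

Now the calculation, starting with the geometry of the saddle point. For the carbon-carbon bond the calculation gives a C3-C1 distance of 1.94 Å at the transition state, against a C3-C1 distance of 1.62 Å at the product end of the path. On this distance, the blind forecast of 2.05 Å for C3-C1 at the transition state came out 0.11 Å too long, which counts as a hit.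

Next comes the proton. On the side of its new oxygen the calculation gives an O7-H8 distance of 1.01 Å, and the finished hydroxyl group has an O7-H8 distance of 0.98 Å at the product end of the path. On this distance, the blind forecast of 1.15 Å for O7-H8 at the transition state came out 0.14 Å too long, which counts as a hit. On the side of the old oxygen the calculation gives an O8-H8 distance of 1.61 Å, where the starting enol had an O8-H8 distance of 1.00 Å at the reactant end of the path.

How far has each bond come? A word on the measure: bond orders are Wiberg bond orders in the IAO basis and charges are IAO charges, at B3LYP-D3(BJ)/def2-SVP. By that measure, C3-C1 has covered 65% of the way to its product bond order at the transition state, and O7-H8 has covered 84% of the way to its product bond order. For the bond that breaks, O8-H8 has covered 85% of the way to its product bond order. Over all three, the three forming and breaking bonds have made 78% of their change in bond order on average. On the position of the saddle point along the path, the blind forecast that the transition state would be late holds: the transition state is late.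

The motion that carries the molecule over the top belongs to a single imaginary frequency of 280i cm-1. In that motion, of the stretching of the three forming and breaking bonds in the imaginary mode, C3-C1 makes up 59%, and of the stretching of the three forming and breaking bonds in the imaginary mode, O8-H8 makes up 39%.

That leaves your question about the height. For the energies, the level is ωB97M-V/def2-TZVP//B3LYP-D3(BJ)/def2-SVP in the gas phase and the energies are given in electronic energy, unless something else is named; a barrier is counted from the minimum at the reactant end of the path. The calculation gives the product a reaction energy of 27.9 kcal/mol in electronic energy between the minima at the two ends of the path at ωB97M-V/def2-TZVP//B3LYP-D3(BJ)/def2-SVP in the gas phase. For the climb itself the calculation gives a barrier in electronic energy above the minimum at the reactant end of the path at ωB97M-V/def2-TZVP//B3LYP-D3(BJ)/def2-SVP in the gas phase that comes to 33.8 kcal/mol. On the barrier, the blind forecast of 44.0 kcal/mol for the barrier in electronic energy above the minimum at the reactant end of the path at ωB97M-V/def2-TZVP//B3LYP-D3(BJ)/def2-SVP in the gas phase came out 10.2 kcal/mol too high.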